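`C/[CH:7]=[N+:8](/C)[O-:4].C/[CH:2]=[CH:1]/[N+](=O)[O-]`

Five atoms make up the ring in which the bonds change: C7, N8 and O4 from one molecule, C1 and C2 from the other. With the labels on, the reaction is `C/[CH:7]=[N+:8](/C)[O-:4].C/[CH:2]=[CH:1]/[N+](=O)[O-]>>C[C@@H:7]1[N:8](C)[O:4][C@H:2](C)[C@H:1]1[N+](=O)[O-]`. As drawn, from left to right, this step is a 1,3-dipolar cycloaddition of a nitrone to an alkene.

Take the nitrone. C7 carries a methyl group and a hydrogen and is double-bonded to N8. N8 also carries a methyl group and O4, and it is drawn with a plus sign, while O4 is drawn with a minus sign. On the alkene, C2 carries a methyl group and C1 carries the nitro group. Going round the ring of the product, one meets C7, N8, O4, C2 and C1, and then C7 again. C1 keeps the nitro group and C2 keeps the methyl group, and C7, C2 and C1 are all drawn with defined stereochemistry.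

A word on terms: charges are IAO charges and bond orders are Wiberg bond orders in the IAO basis. Two bonds form, C7-C1 and O4-C2. C7-N8 drops to a single bond, and C1-C2 drops to a single bond. N8-O4 is drawn as a single bond on both sides of the arrow. So each end of the alkene finds a partner: C1 joins the carbon end of the nitrone and C2 joins its oxygen end. The transition state on this path is endo, with the nitro group as the reference group.

Anyone planning this reaction wants the height of the climb and the place of the top along the way. For the energies, unless something else is named, barriers are counted from the complex of the two partners and given in electronic energy, in the gas phase, at B3LYP-D3(BJ)/def2-SVP. The atoms to watch are the two pairs that must join, C7 with C1 and O4 with C2. 25% into the stretch of the path in which the bonds change, the electronic energy at B3LYP-D3(BJ)/def2-SVP in the gas phase stands at 7.7 kcal/mol above the complex of the two partners; C7-C1 is 2.57 Å long (bond order 0.10), O4-C2 is 2.17 Å long (0.21).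

Where does the transition state lie? The transition state lies at 51% of the stretch of the path in which the bonds change. How high is the top of the climb? The calculation gives a 12.6 kcal/mol barrier at B3LYP-D3(BJ)/def2-SVP in the gas phase, in electronic energy, above the complex of the two partners. Beside it stands a 14.9 kcal/mol barrier at ωB97M-V/def2-TZVP//B3LYP-D3(BJ)/def2-SVP in the gas phase, in electronic energy, above the complex of the two partners. How far have the bond changes come at the transition state? Judged by how far the bond changes have come at the transition state, 41% on average (under 40% early, over 60% late), the transition state is central; the per cent of the stretch says where it lies on the way, which is another measure. Along the path the bonds change in one stage.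

Past the top, the atoms to watch are again C7, C1, O4 and C2. 74% into the stretch of the path in which the bonds change, the electronic energy at B3LYP-D3(BJ)/def2-SVP in the gas phase stands at 5.2 kcal/mol above the complex of the two partners; C7-C1 is 1.97 Å long (bond order 0.63), O4-C2 is 1.68 Å long (0.74). At 74% of that stretch the path is not yet at its end: the energy there lies 23.0 kcal/mol above the minimum at the product end of the path. The step comes out at a -17.8 kcal/mol reaction energy at B3LYP-D3(BJ)/def2-SVP in the gas phase, in electronic energy, between the minima at the two ends of the path.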